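Begin at the reactant end of the path, before any bond has started to change. You have the whole step in front of you: `C[C:1]1=[CH:5][C@@:4]2(c3ccccc3)[CH:7]=[CH:2][C@@H:6]1[C:10](=O)[O:8]2>>O=[C:10]=[O:8].C[c:1]1[cH:6][cH:2][cH:7][c:4](-c2ccccc2)[cH:5]1`. The step drawn here, read from left to right, is a retro-Diels-Alder loss of carbon dioxide from the bicyclic adduct of a 2-pyrone and an alkyne.

What are you looking at on the left? One bicyclic molecule, `C[C:1]1=[CH:5][C@@:4]2(c3ccccc3)[CH:7]=[CH:2][C@@H:6]1[C:10](=O)[O:8]2`, with two bridgehead atoms, C4 and C6. Three bridges run between them. One bridge is made of C5 and C1, joined by a double bond. A second is made of C7 and C2, also joined by a double bond. The third is the ester bridge, O8 and C10, in which C10 carries a carbonyl oxygen and O8 is bonded to C4.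

What sits on these atoms? C4 carries the phenyl group, so its four bonds go to the phenyl ring, O8, C5 and C7, and it has no hydrogen. C6, the other bridgehead, carries a hydrogen. C1, the neighbour of C6, carries the methyl group. C5, C7 and C2 carry one hydrogen each.

Which bonds break? Two of them: C6-C10 and C4-O8. Both belong to the ester bridge, and when both are gone that bridge leaves as one unit, carbon dioxide. C10 keeps its carbonyl oxygen, and O8-C10, single in the reactant, rises to a double bond. Is there a new bond between atoms that were apart? No, there is none in this step.

And what stays behind? Count round the ring C1, C5, C4, C7, C2, C6: six carbons, and that ring stays closed. In the reactant C1-C5 and C2-C7 are drawn double, while C6-C2, C6-C1, C7-C4 and C4-C5 are drawn single. In the product all of these are bonds of a benzene ring, so those four single bonds gain double-bond character. The methyl group stays on C1, the phenyl group stays on C4, and C5 stands between those two carbons. C6 keeps its hydrogen, so the new benzene ring carries four hydrogens, on C6, C2, C7 and C5.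

Now take the path from this reactant to those two products: where along it does the saddle point stand?

Energies are electronic, at B3LYP-D3(BJ)/def2-SVP in the gas phase, counted from the minimum at the reactant end of the path; how far a bond has come means the share made of its change in Wiberg bond order between the path's two ends. 10.8 kcal/mol up to the saddle point, -53.0 kcal/mol from end to end of the path. The saddle point has C6-C10 at 1.67 Å (bond order 0.74) and C4-O8 at 1.92 Å (bond order 0.46). There the two breaking bonds have come 34% of their way on the mean; in its class, 372 steps computed alike, the median is 39% and eight of ten lie between 36% and 41%: this step lies under the lower end of that span. Cut in two at their median reaction energy, -53.4 kcal/mol, these steps stand so: the more downhill half has its saddle points at a median of 39%, the other half at 39%: within a point of each other: in this class the two halves do not part; this step is of the less downhill half. Three classes computed alike, in the order of their median reaction energies, each with that median and with the median of how far the bonds have come at its saddle points: this step's own class, 372 steps: -53.4 kcal/mol, 39%; 44 steps of the kind an uncatalysed four-centre hydrosilylation of carbon dioxide: -12.1 kcal/mol, 49%; 218 steps of the kind a [1,5]-sigmatropic shift of a silyl group around a cyclopentadiene ring: +1.8 kcal/mol, 51%. Over the steps of this step's class the bond in C6-C10's place is the further along at the saddle point in 0 of every 100, the one in C4-O8's place in 83; in 17 the two are level or no call can be made; in this step C4-O8 is the further along. Eight of ten or more of the steps of this step's class keep within 3 points of its median; allow for as much on a next step of the class.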